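The bonds to be made and broken are read from the reaction as drawn, `C[Si](C)(C)[C:5](=[O:2])[CH:7]=[C:3]=[O:1].CO[C:6]#[CH:10]>>CO[c:6]1[o:2][c:5]([Si](C)(C)C)[cH:7][c:3](=[O:1])[cH:10]1`. The step drawn here, read from left to right, is a [4+2] cycloaddition of an alpha-oxoketene with an alkyne to a 4H-pyran-4-one. Two bonds form, O2-C6 and C3-C10, and the drawn structures show no bond that breaks outright. Neither reactant holds a ring, and every atom of both reactants reappears in the single product. The alpha-oxoketene has a chain of reacting atoms that runs O2, C5, C7, C3. O2 is the carbonyl oxygen on C5. C5 also bears a trimethylsilyl group, attached through silicon, and is joined to C7 by a single bond. C7 carries one hydrogen and has a double bond to C3, the ketene carbon, and C3 in turn has a double bond to O1. The alkyne has two reacting atoms, C6 and C10, joined by a triple bond. C6 bears a methoxy group, attached through its oxygen, and C10 bears one hydrogen. The two ends of the chain are O2 and C3. As the labels pair them, O2 bonds to the methoxy-bearing C6 and C3 bonds to the hydrogen-bearing C10. Four further bonds change between the drawn sides. O2-C5 drops to a single bond, C5-C7 rises to a double bond, C7-C3 drops to a single bond, and C6-C10 drops from a triple to a double bond. C3-O1 is drawn as a double bond on both sides. The two new bonds close a six-membered ring in the product, in which O2 is the ring oxygen, linking the silyl-bearing C5 to the methoxy-bearing C6, and C3 is a ring carbon bearing the carbonyl oxygen O1. Counted from the separated molecules; in this class two molecules meet at the saddle point; all at B3LYP-D3(BJ)/def2-SVP, geometries and harmonic frequencies too, as ideal gases at 298.15 K and 1 atm each. Added here are the changes in zero-point energy and thermal enthalpy and the entropy term, which is minus the temperature times the change in entropy. This reaction's barrier: 3.1 kcal/mol in electronic energy, 16.3 kcal/mol in free energy; the correction is +13.2 kcal/mol. By itself the entropy term is +12.6 kcal/mol: two molecules that moved freely are one unit at the saddle point, and that motion is now vibration. In the 239 reactions counted for this class the median correction is +12.7 kcal/mol, four in five from +11.4 kcal/mol to +13.9 kcal/mol; here it lies inside that range. What to try on a further reaction of the class: add 12.7 kcal/mol, allow a margin of 1.3 kcal/mol; at least four cases in five stayed inside that. This reaction's own sum, 15.8 kcal/mol, misses the computed 16.3 kcal/mol by 0.5 kcal/mol: inside the margin.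

How often such an estimate holds was counted on some computed cases of the class; for further cases it may hold less often.

With the geometries unchanged, a better level, ωB97M-V/def2-TZVP, gives this step an electronic barrier of 10.4 kcal/mol.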